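`C[NH:8][CH2:9][N:1](N)[CH3:6]`

Notes to self. C9 is a methylene with two nitrogens on it, N8 and N1. N8 carries a hydrogen and a methyl group of its own; N1 carries an amino group and the methyl carbon C6. The reaction as drawn: `C[NH:8][CH2:9][N:1](N)[CH3:6]>>N[N:1]=[CH2:9].C[NH:8][CH3:6]`. C6-N1 breaks, C9-N8 breaks, and C6-N8 forms. C9-N1 gains double-bond character. The reacting atoms form a ring of four atoms at the transition state: N8, C9, N1 and C6.

From the structures one would expect the lone pair on N1 to drive things. As C9-N8 stretches, N1 should donate into C9 and push electron density onto N8. The forecaster reasoned that N8 would then become nucleophilic toward C6. The polarized N1 should meanwhile become a good leaving group from C6. So C9-N8 was expected to change before C6-N8. The forecaster pictured the methyl transfer as a second stage through the same saddle point. Passage of a methyl carbon through the four-atom ring should have poor overlap, and the products should lie above the reactant. The forecaster concluded that the barrier would be high and the transition state late.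

Now the calculation. The level is B3LYP-D3(BJ)/def2-SVP in the gas phase and the energies are given in electronic energy, unless something else is named; a barrier is counted from the minimum at the reactant end of the path. The bond orders are of Wiberg's kind, in the IAO basis.

Take the bonds at C6 and C9: at 1% of the stretch of the path in which the bonds change the electronic energy at B3LYP-D3(BJ)/def2-SVP in the gas phase is 48.1 kcal/mol above the minimum at the reactant end of the path, with C6-N8 at 2.45 Å (bond order 0.04), C6-N1 at 1.88 Å (0.87), C9-N8 at 1.43 Å (1.02).

Where does the transition state lie? The transition state lies at 38% of the stretch of the path in which the bonds change. The blind forecast that the transition state would be late does not hold: the three forming and breaking bonds have made 39% of their change in bond order at the transition state, on average: by that measure (under 40% early, over 60% late) it is early; where it lies on the way, in per cent of the stretch, is another measure.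

How high is the climb? The calculation puts it at an 89.9 kcal/mol barrier in electronic energy above the minimum at the reactant end of the path at ωB97M-V/def2-TZVP//B3LYP-D3(BJ)/def2-SVP in the gas phase. Beside that stands an 85.4 kcal/mol barrier in electronic energy above the minimum at the reactant end of the path at B3LYP-D3(BJ)/def2-SVP in the gas phase. As for the height, the blind forecast of 55.0 kcal/mol for the barrier in electronic energy above the minimum at the reactant end of the path at B3LYP-D3(BJ)/def2-SVP in the gas phase came out 30.4 kcal/mol too low.

Do the bonds change together or one after the other? The blind forecast that the path would run in two stages does not hold: along the path the bonds change in one stage. Bond by bond, C6-N1 reaches half of its change at 33% of the stretch of the path in which the bonds change, C6-N8 reaches half of its change at 40% of that stretch and C9-N8 reaches half of its change at 69% of that stretch. Along the path C9-N8 lags behind C6-N1. The blind forecast that C9-N8 would change before C6-N8 along the path does not hold: along the path C6-N8 changes before C9-N8.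

Beyond the saddle point the bond to look at is C9-N8: at 49% of the stretch of the path in which the bonds change the electronic energy at B3LYP-D3(BJ)/def2-SVP in the gas phase is 80.6 kcal/mol above the minimum at the reactant end of the path, with C6-N8 at 1.86 Å (bond order 0.72), C6-N1 at 2.39 Å (0.20), C9-N8 at 1.55 Å (0.78). At 49% of that stretch the path is not yet at its end: the energy there lies 75.5 kcal/mol above the minimum at the product end of the path. The whole step carries a 5.1 kcal/mol reaction energy in electronic energy between the minima at the two ends of the path at B3LYP-D3(BJ)/def2-SVP in the gas phase.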